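In the step `CO[C:3](=[S:6])[O:5][c:7]1ccc(-c2ccccc2F)cc1>>CO[C:3]([S:6][c:7]1ccc(-c2ccccc2F)cc1)=[O:5]`, how far has C7 moved from O5 towards S6 at the transition state? The step drawn here, read from left to right, is a 1,3 shift of an aryl group from oxygen to sulfur in O-aryl thiono compounds.

In the reactant, C3 carries a methoxy group, a double bond to S6 and a single bond to O5. O5 links C3 to C7, a ring carbon, and the ring position para to C7 bears a second benzene ring with fluorine next to the link. The drawing demands that C7-S6 forms and C7-O5 breaks, while O5-C3 rises to a double bond and C3-S6 drops to a single bond. Three questions stand open. Does the path pause at an intermediate? Which of the two bonds at C7 has come further at the saddle point? And what happens to the charge on the two heteroatoms?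

On the first question, the path runs in one stage. The optimised reactant has C7-O5 measuring 1.39 Å at the reactant end of the path. The saddle point has lengths of 2.30 Å for C7-S6 and 1.84 Å for C7-O5 at the transition state, with a single imaginary frequency of 584i cm-1. The charges are IAO charges and the bond orders are of Wiberg's kind, in the IAO basis. The same structure holds a C7-S6 bond order of 0.52 at the transition state and a C7-O5 bond order of 0.44. Turning to the progress of each bond, C7-S6 has made 51% of its change in bond order, and C7-O5 has made 54% of its change in bond order. C7-O5 and C7-S6 are about equally far along at the transition state, and the transition state is central. Around C3, the saddle point holds an O5-C3 bond order of 1.39 at the transition state and a C3-S6 bond order of 1.29.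

The charge question starts at oxygen, where the comparison places O5 with a charge of -0.31 e at the reactant end of the path beside O5 with a charge of -0.40 e at the transition state. At the other heteroatom, the comparison places S6 with a charge of -0.18 e at the reactant end of the path beside S6 with a charge of -0.06 e at the transition state.

Only now comes the energy. Unless something else is named, an energy here is an electronic energy at B3LYP-D3(BJ)/def2-SVP in the gas phase and a barrier is counted from the reactant at its lowest located minimum. Reaching the saddle point takes a barrier of 43.7 kcal/mol above the reactant at its lowest located minimum, in electronic energy at B3LYP-D3(BJ)/def2-SVP in the gas phase. The step then ends with a reaction energy of -13.0 kcal/mol between the reactant and the product, each at its lowest located minimum, in electronic energy at B3LYP-D3(BJ)/def2-SVP in the gas phase.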